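Formyl member: `C[N:8]=[N+:4]=[N-:2].C[C:5](C=O)=[CH2:7]>>C[N:8]1[N:4]=[N:2][C@:5](C)(C=O)[CH2:7]1`

Isopropyl member: `C[N:8]=[N+:4]=[N-:2].CC(C)[C:5](C)=[CH2:7]>>CC(C)[C@:5]1(C)[N:2]=[N:4][N:8](C)[CH2:7]1`

The two reactions drawn here belong to one class: read from left to right, each is a 1,3-dipolar cycloaddition of an azide to an alkene.

Same in both: the azide is methyl azide, a chain of three nitrogens with the methyl group on N8, then N4 in the middle and N2 at the open end. It is drawn with a formal plus on N4 and a formal minus on N2. Each alkene partner has the double bond C7-C5, with C7 as the methylene end and C5 as the substituted end, and C5 carries a methyl group in both members. Two bonds form, N8-C7 and N2-C5, so the two ends of the azide chain close onto the two alkene carbons. N8-N4 drops to a single bond, and C7-C5 drops to a single bond. No pair of bonded atoms comes apart. The one change is the second group on C5: a formyl group in the formyl member, an isopropyl group in the isopropyl member. C5 takes on the new bond N2-C5, so this group sits directly on a reacting atom. Each product is a neutral five-membered ring of N8, N4, N2, C5 and C7, with a double bond between N4 and N2. N8 still bears its methyl group, and C5 bears its methyl group and the formyl or isopropyl group.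

Every barrier below is an electronic energy in the gas phase; either member's barrier starts from the separated molecules; gaps of 1.0 kcal/mol or less are left uncalled; the geometries come from B3LYP-D3(BJ)/def2-SVP for both levels.

For the formyl member the barrier at M06-2X/def2-TZVP is 20.2 kcal/mol, for the isopropyl member it is 24.2 kcal/mol: the formyl member has the lower barrier, by 4.0 kcal/mol.

At ωB97M-V/def2-TZVP one finds a barrier of 18.2 kcal/mol for the formyl member and of 22.0 kcal/mol for the isopropyl member, a gap of 3.8 kcal/mol with the formyl member as the lower.

The barriers move by -2.0 kcal/mol for the formyl member and by -2.2 kcal/mol for the isopropyl member between M06-2X/def2-TZVP and ωB97M-V/def2-TZVP; the isopropyl member's barrier less the formyl member's makes a gap of +4.0 kcal/mol before the change and of +3.8 kcal/mol after, a move of 0.2 kcal/mol.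

With 648 pairs of 640 reactions of this class counted, a barrier's move has a median size of 2.3 kcal/mol, a gap's move one of 0.2 kcal/mol, and eight of ten gaps move by no more than 0.4 kcal/mol; among the 374 pairs with a called gap at M06-2X/def2-TZVP the order is the same at ωB97M-V/def2-TZVP for 353, the other way round for none and too close to call for 21; the count takes in this pair too.

When a further pair of the class is taken up, the estimate of the gap at ωB97M-V/def2-TZVP is the gap at M06-2X/def2-TZVP, to within 0.4 kcal/mol in eight cases of ten; against a gap's 0.2 kcal/mol, a barrier's own median move is 2.3 kcal/mol: twice as much or more; what is counted is what the change of level does to a pair's gap, not the error of either level.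

This pair's own move of the gap, 0.2 kcal/mol, lies within the 0.4 kcal/mol that covers eight cases of ten; and the order stands: the lower barrier is the formyl member's at M06-2X/def2-TZVP and at ωB97M-V/def2-TZVP.

How often such an estimate holds was counted on some computed cases of the class; for further cases it may hold less often.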